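The bonds to be broken and those that gain in order carry their atom labels in the reaction `N#CC[C@H:2]1[CH2:7][C:9](=O)[O:8]1>>N#CC[CH:2]=[CH2:7].O=[C:9]=[O:8]`. The step drawn here, read from left to right, is a loss of carbon dioxide from a beta-lactone ([2+2] cycloreversion to an alkene). The reactant, `N#CC[C@H:2]1[CH2:7][C:9](=O)[O:8]1`, holds a four-membered ring of the atoms C2, C7, C9 and O8. Around that ring, C2 is bonded to C7, C7 to C9, C9 to O8, and O8 back to C2. C9 is the carbonyl carbon of the lactone: beyond its two ring bonds it carries an exocyclic oxygen, joined by a double bond. O8 is the ring oxygen and carries nothing beyond C2 and C9. C7 is a methylene group with two hydrogens. C2 is the one stereocentre as drawn; it carries one hydrogen and a cyanomethyl group, a methylene bonded to the carbon of the cyano group. That chain lies outside the ring, and none of its bonds stands among those that change. Of the two ring carbons that bear hydrogen, C2 alone carries a substituent.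

C7-C9 breaks and C2-O8 breaks, two bonds that lie opposite each other in the ring. The other two ring bonds remain between the same atoms: C7-C2 rises to a double bond, and O8-C9 rises to a double bond. The two products are `[CH2:7]=[CH:2]CC#N` and `O=[C:9]=[O:8]`. The first is a terminal alkene, in which C7 is a methylene end and C2 bears its hydrogen and the cyanomethyl group and is no stereocentre. The second is carbon dioxide, in which C9 bears two doubly bonded oxygens, O8 being one of them.

Barriers from the reactant at its lowest located minimum, in electronic energy, in the gas phase, on geometries optimised at B3LYP-D3(BJ)/def2-SVP. Between B3LYP-D3(BJ)/def2-SVP and B3LYP-D3(BJ)/def2-TZVP this step's barrier moves by -2.9 kcal/mol: from 40.7 kcal/mol to 37.8 kcal/mol. Eight of ten of the 167 steps of its class computed alike show a move between -3.9 kcal/mol and -2.3 kcal/mol, with a median of -3.1 kcal/mol: this step lies inside that span. Add the class's median to a barrier at B3LYP-D3(BJ)/def2-SVP: in eight of ten or more of these steps the sum lay within 0.8 kcal/mol of the barrier at B3LYP-D3(BJ)/def2-TZVP; on a next step of the class allow for as much. This step's own sum, 37.6 kcal/mol, misses its barrier at B3LYP-D3(BJ)/def2-TZVP by 0.2 kcal/mol: within the allowance; taken as it is, the barrier at B3LYP-D3(BJ)/def2-SVP misses that at B3LYP-D3(BJ)/def2-TZVP by 2.9 kcal/mol; this step is itself among the 167 steps counted.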